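How high is the barrier for this step? An answer begins with the drawing, which gives the start and the end: `[CoH:1]<-1(<-[CH2:5]=[CH:3]1[C@@H](N)CCC(=O)N1CCCC1=O)(<-[C-:2]#[O+])(<-[P:4](C)(C)c1ccccc1)<-[C-]#[O+]>>[Co:1]([C@@H:3]([CH3:5])[C@@H](N)CCC(=O)N1C(=O)CCC1)(<-[P:4](C)(C)c1ccccc1)(<-[C-:2]#[O+])<-[C-]#[O+]`

The step is a hydride shift from cobalt to the end carbon of a bound alkene. In the start form, Co1 carries H1 as a hydride and holds the alkene C3-C5 side-on. The ligands on Co1 at the start include dimethylphenylphosphine and two carbon monoxide ligands. C2 is the carbon of one carbonyl ligand, and P4 is the phosphorus atom of the phosphine. C5 is the unsubstituted methylene end of the alkene, while C3 carries one hydrogen and the organic substituent. That substituent begins at a stereocentre bearing an amino group, and its chain ends in an acylated pyrrolidinone ring. In the end form, C3 sits on Co1 as an alkyl carbon, C5 has become a methyl group holding the former H1, and the metal keeps its phosphine and both carbonyl ligands.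

The neural network potential OrbMol v2 supplied both geometries and energies; OrbMol v2 aims to copy ωB97M-V/def2-TZVPD, and a small network taught at that level on similar steps corrected energies and geometries alike. Several questions remain open at this stage. Which arrangement of the ligands on Co1 was taken? One arrangement of the ligands was computed. What about the other reactive groups of the molecule? No other reactive group of the molecule was tested. Which spin state applies? The complex was treated as a singlet at all three points. Where does the step stand in the catalytic cycle? This is a single step of the cycle, from a complex taken as already formed. Which contacts change over the step? C5-H1 forms, and Co1-H1 and Co1-C5 pass into an agostic contact. Does the metal let go of the new methyl group? It is not drawn, but at the end H1 and C5 are still held by Co1, an agostic contact.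

The shape comes next, starting from the positions around the metal. At the start P4 stands beside H1 on Co1, and at the end it still stands beside H1. At the start the alkene lies across the line from Co1 to H1, and at the transition state it is still partly turned. H1 is the atom to follow. At the saddle point C5-H1 is 1.63 Å, in the second minimum 1.16 Å. Co1-H1 is 1.47 Å in the first minimum, 1.49 Å at the saddle point and 1.74 Å in the second minimum. In the first minimum Co1-C5 is 2.04 Å, at the transition state 2.06 Å, in the second minimum 2.20 Å. The carbon frame of the former alkene comes after it. C3-C5 reads 1.42 Å in the transition structure, against 1.40 Å in the first minimum and 1.50 Å in the second minimum. Co1-C3 is 2.03 Å at the saddle and 1.96 Å in the second minimum. Angles complete the picture of the saddle point. The angle Co1-H1-C5 measures 83° at the transition state. The angle C3-Co1-H1 measures 83° in the transition structure. A carbonyl ligand gives one further reading. Co1-C2 passes from 1.81 Å through 1.79 Å at the saddle to 1.77 Å.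

The energies close the answer. Values are gas-phase electronic energy, counted from the starting form. The answer to the opening question is a barrier that comes to 10.4 kcal/mol. One starting conformer underlies the barrier. End minus start comes to -0.2 kcal/mol, and the two count as level. Electronic energies contain no zero-point energy, while a hydrogen moves in this step. Which carbon ends on cobalt was set by the drawing and not found by the calculation.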